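Which groups sit on the reacting atoms, and what can you read off the drawing? Here is the reaction as drawn: `C[N+:8](C)([C@@H:2](c1ccc(Br)cc1)[CH:4]=[CH2:1])[O-:5]>>C[N:8](C)[O:5][CH2:1]/[CH:4]=[CH:2]/c1ccc(Br)cc1`. As drawn, from left to right, this step is a [2,3]-Meisenheimer rearrangement of an allylic amine oxide.

Start on the left, at N8. What does it carry? Four groups: two methyl groups, the oxygen O5 and the carbon C2. N8 therefore bears a formal positive charge. O5 is bonded to N8 alone and bears a formal negative charge, and the molecule as a whole is neutral.

Now look at C2, which is drawn as a stereocentre. Its four substituents are N8, a hydrogen, a para-bromophenyl group and C4. Next to it, C4 carries one hydrogen and a double bond to C1, and C1 is a methylene end with two hydrogens. You can read these three carbons as an allyl unit, with N8 attached at C2.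

Which bonds change? Compare the two sides label by label. The C2-N8 bond breaks. The C1-O5 bond forms, and O5 keeps its bond to N8. The C1-C4 bond drops to a single bond, and the C4-C2 bond rises to a double bond. The two methyl groups and the para-bromophenyl group stand on the same atoms on both sides of the arrow.

What is new in the product? O5 now links a neutral N8, still carrying its two methyl groups, to the methylene carbon C1. The new double bond, drawn trans, joins C4 to C2, and C2 now bears the para-bromophenyl group and one hydrogen. The formal charges of the reactant are gone, and C2 is no longer a stereocentre.

Counted from the reactant at its lowest located minimum; in this class one molecule passes through the saddle point; all at B3LYP-D3(BJ)/def2-SVP, geometries and harmonic frequencies too, as an ideal gas at 298.15 K and 1 atm. A Gibbs free energy of activation adds to the electronic barrier the changes in zero-point energy, thermal enthalpy and, times minus the temperature, entropy. The barrier goes from 6.2 kcal/mol in electronic energy to 5.8 kcal/mol in free energy: by -0.4 kcal/mol. In the 33 reactions counted for this class the median correction is -0.9 kcal/mol, four in five from -1.8 kcal/mol to -0.3 kcal/mol; here it lies inside that range. A margin of 0.9 kcal/mol around the electronic barrier less 0.9 kcal/mol took in at least four in five of these reactions: keep it for a further reaction. What the median correction gives here, 5.3 kcal/mol, misses the computed 5.8 kcal/mol by 0.5 kcal/mol: inside the margin. On the same geometries the more reliable ωB97M-V/def2-TZVP gives this step an electronic barrier of 15.3 kcal/mol.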